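Let us put the ring on the board and read it as drawn. The reactant `n1[n:9][cH:3][cH:4][cH:8][cH:6]1` is a six-membered ring with two nitrogen atoms side by side and four carbons, each carbon bearing one hydrogen. C4 carries H4. On one side of C4 sits C3, which is bonded to the nitrogen N9. On the other side sits C8, and beyond C8 comes C6, which is bonded to the second nitrogen. The product `N1=[CH:6][CH2:8][C+:4]=[CH:3][N-:9]1` keeps the ring. The former H4 now stands on C8, so C8 carries two hydrogens and has four single bonds, while C4 has only its two ring neighbours and is drawn with a positive charge; N9 is drawn with the negative charge. Two bonds change as drawn: C4-H4 breaks and C8-H4 forms. The three atoms C4, H4 and C8 make up the small ring of the transition state.

What would one expect from these drawings alone? The forecaster reasoned that the ring's cyclic sextet would be destroyed with nothing of equal worth gained in return. It reasoned that the product should therefore be a costly species, and that the transition state would look like that product. The forecaster expected C4-H4 to loosen ahead of the tightening of C8-H4. The forecaster thought that there would be no intermediate and no second event to separate. For the height, the forecaster argued that the lost sextet and the cost of a bridged hydrogen would both have to be paid, and that donation from N9 through C3 would trim the bill only a little.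

Now we walk the path, and we need two conventions. On energies, barriers are counted from the minimum at the reactant end of the path; unless something else is named they are given in electronic energy, in the gas phase, at B3LYP-D3(BJ)/def2-SVP. On the bonds, by bond order is meant the Wiberg bond order in the IAO basis, by charge the IAO charge.

We look at the hydrogen where it stands between its two carbons: at 47% of the stretch of the path in which the bonds change the electronic energy at B3LYP-D3(BJ)/def2-SVP in the gas phase is 96.3 kcal/mol above the minimum at the reactant end of the path, with C8-H4 at 1.30 Å (bond order 0.46), C4-H4 at 1.38 Å (0.44). Where does the top of the path lie? The calculation gives a barrier of 98.0 kcal/mol in electronic energy above the minimum at the reactant end of the path at B3LYP-D3(BJ)/def2-SVP in the gas phase. On the same geometries it gives a barrier of 98.8 kcal/mol in electronic energy above the minimum at the reactant end of the path at ωB97M-V/def2-TZVP//B3LYP-D3(BJ)/def2-SVP in the gas phase. On the height, the blind forecast of 78.0 kcal/mol for the barrier in electronic energy above the minimum at the reactant end of the path at B3LYP-D3(BJ)/def2-SVP in the gas phase came out 20.0 kcal/mol too low.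

Where does that top stand along the bond changes? In the calculation the transition state comes at 58% of the stretch of the path in which the bonds change. On its position, the blind forecast that the transition state would be late holds: judged by how far the bond changes have come, the transition state is late.

Next we ask about the two bonds to H4 and their sequence. In the calculation C4-H4 reaches half of its change at 45% of the stretch of the path in which the bonds change, and C8-H4 reaches half of its change at 47% of that stretch. At the top, C4-H4 and C8-H4 are about equally far along at the transition state. On the sequence, the blind forecast that C4-H4 would change before C8-H4 along the path stays open: the calculation does not settle it.

What remains is the product end, where we look at how the former H4 is held by C8 and what is left of its tie to C4: at 95% of the stretch of the path in which the bonds change the electronic energy at B3LYP-D3(BJ)/def2-SVP in the gas phase is 88.5 kcal/mol above the minimum at the reactant end of the path, with C8-H4 at 1.13 Å (bond order 0.84), C4-H4 at 1.88 Å (0.06). As for the shape of the whole path, the blind forecast that the path would run in one stage holds: the path has a single stage.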